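The question: in the ring-forming step `C/[CH:4]=[CH:3]/[CH:1]=[CH:9]/Cl.FC(F)[CH:5]=[O:2]>>C[C@H:4]1[CH:3]=[CH:1][C@@H:9](Cl)[O:2][C@H:5]1C(F)F`, what happens to the barrier and to the transition state when the difluoromethyl group on C5 is exchanged for the 3-(trifluoromethyl)phenyl group of `O=Cc1cccc(C(F)(F)F)c1`?

Two bonds have to form, C4-C5 and C9-O2, and the drawn product shows a new ring of six atoms. C5-O2 drops to a single bond, C4-C3 and C1-C9 each drop to a single bond, and C3-C1 rises to a double bond. C4 carries the methyl group, C9 the chlorine, and O2 is the oxygen on C5. The group that varies stands on C5, an atom that gains a bond.

That leaves several questions. How high is each barrier? How far have the new bonds come at each transition state, how evenly do they change, and what charge sits on their atoms? Where does each member end?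

What follows is electronic energy at ωB97M-V/def2-TZVP on geometries from B3LYP-D3(BJ)/def2-SVP in the gas phase, with each barrier counted from the separated molecules, wherever nothing else is named. As computed, going from the difluoromethyl member to the 3-(trifluoromethyl)phenyl member raises the barrier in electronic energy above the separated molecules at ωB97M-V/def2-TZVP//B3LYP-D3(BJ)/def2-SVP in the gas phase by 3.8 kcal/mol, from 19.5 kcal/mol to 23.3 kcal/mol.

The transition state of the difluoromethyl member is endo, with its reacting atoms in a ring of six atoms. That of the 3-(trifluoromethyl)phenyl member is endo, with its reacting atoms in a ring of six atoms. For the description of both, the charges are IAO charges and the bond orders are of Wiberg's kind, in the IAO basis, at B3LYP-D3(BJ)/def2-SVP.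

C5 is the atom with the exchanged group, and C4-C5 is the new bond at that atom. In the difluoromethyl member, how does it stand against C9-O2? Here at the transition state of the difluoromethyl member, C4-C5 is further along than C9-O2. How evenly do the bonds change in each member? The answer is that the synchronicity at the transition state of the difluoromethyl member, 0.71, is smaller than that at the transition state of the 3-(trifluoromethyl)phenyl member, 0.90. Beside this, the two members are about the same in the mean share of their change in bond order that the two forming bonds have made, the charge on C4 and the charge on C5, all at the transition state.

Then come the two ends of C9-O2. On the oxygen, the charge on O2 at the transition state of the difluoromethyl member, -0.47 e, is more negative than that at the transition state of the 3-(trifluoromethyl)phenyl member, -0.44 e. The two transition states show a charge of -0.02 e on C9 at the transition state of the difluoromethyl member and a charge of 0.00 e on C9 at the transition state of the 3-(trifluoromethyl)phenyl member.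

Where does the step end? In the calculation, the reaction energy in electronic energy between the separate, relaxed molecules of the two sides at ωB97M-V/def2-TZVP//B3LYP-D3(BJ)/def2-SVP in the gas phase for the 3-(trifluoromethyl)phenyl member, -22.9 kcal/mol, is higher than that for the difluoromethyl member, -32.3 kcal/mol.

Finally, the calculation also finds that the barrier in electronic energy above the separated molecules at B3LYP-D3(BJ)/def2-SVP in the gas phase for the 3-(trifluoromethyl)phenyl member, 18.6 kcal/mol, is higher than that for the difluoromethyl member, 13.2 kcal/mol.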